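`O=[C:5]=[CH:6]Br.C1C[CH:8]=[CH:7]1`

Which bonds have to be made here, C6-C8, C5-C7 or both? Read it off the drawing: `O=[C:5]=[CH:6]Br.C1C[CH:8]=[CH:7]1>>O=[C:5]1[C@H:6](Br)[C@@H:8]2CC[C@H:7]12`. The step drawn here, read from left to right, is a [2+2] cycloaddition of a ketene with an alkene to a cyclobutanone.

Both: C6-C8 forms and C5-C7 forms. C6-C5 drops to a single bond, and C7-C8 drops to a single bond. What does each partner bring? The ketene `O=[C:5]=[CH:6]Br` is a chain of oxygen, C5 and C6, with C5 doubly bonded to both neighbours; C6 carries the bromine and one hydrogen. The alkene `[CH:8]1=[CH:7]CC1` is cyclobutene, a four-membered ring of C7, C8 and two methylene groups, with one hydrogen on each of C7 and C8. In the product `O=[C:5]1[C@H:7]2CC[C@H:8]2[C@H:6]1Br`, C5, C6, C8 and C7 make a new four-membered ring that shares C7-C8 with the old one. C5 is now the carbonyl carbon, and the bromine stands on C6, right next to it. C6, C7 and C8 are drawn as stereocentres.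

Every barrier here is an electronic energy at B3LYP-D3(BJ)/def2-SVP; nothing was optimised in a solvent model: the gas-phase geometries are kept, and the energy in such a model is computed on them as they are; the zero of every barrier is the separated molecules. For this step the calculation gives a barrier of 21.7 kcal/mol in the gas phase and of 19.9 kcal/mol in a conductor-like polarizable continuum model of toluene, a shift of -1.8 kcal/mol with the change of medium. Across the 79 steps counted in this class, the median of the shifts is -1.7 kcal/mol, and -3.1 kcal/mol to -0.9 kcal/mol is the span of eight in ten; this step belongs to those counted and lies within that span. For a further step that belongs to this class, take 1.7 kcal/mol off the value in the gas phase, and the result estimates that step's barrier in the conductor-like model of toluene, in most cases within 1.4 kcal/mol (so far does the span reach from its median); what the margin covers is the shift's spread among the counted steps, not a model's error; more than half of the median shift is margin here (1.4 kcal/mol of 1.7 kcal/mol): the direction carries to a further step, the size much less so. Taking this step as the case, 21.7 kcal/mol less 1.7 kcal/mol is 20.0 kcal/mol; the barrier computed in the conductor-like model of toluene is 19.9 kcal/mol, so that 0.1 kcal/mol lies between the two, inside the margin; the barrier in the gas phase, left as it is, lies 1.8 kcal/mol from the value computed in the conductor-like model of toluene.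

How often such an estimate holds was counted on some computed cases of the class; for further cases it may hold less often.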